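Let us put the starting minimum on the board, with every bond still as drawn: `C/[CH:6]=[CH:3]/[CH2:9][O:8]/[CH:4]=[CH:5]/C(=O)C(F)(F)F`. We read it from left to right. A methyl group sits on C6, C6 is doubly bonded to C3, and C3 carries the methylene carbon C9. C9 is attached to the oxygen O8, O8 to C4, and C4 is doubly bonded to C5. C5 bears the trifluoroacetyl group. So we have an allyl unit and a vinyl unit joined through one oxygen, and the two ends of the chain, C5 and C6, are not bonded to each other.

Now the product, `C[C@@H:6]([CH:3]=[CH2:9])[C@@H:5](C(=O)C(F)(F)F)[CH:4]=[O:8]`. Here C5 and C6 are joined, C9 is a terminal methylene carbon, and O8 belongs to an aldehyde at C4. We go through the bookkeeping bond by bond. C5-C6 forms. O8-C9 breaks. C4-O8 rises to a double bond, and so does C9-C3. C5-C4 drops to a single bond, and C3-C6 does as well. The reacting atoms at the transition state form a ring of six atoms, and the calculation describes its shape as chair.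

What do we want to know as we walk along the path? How does the order of events look for the one bond that is made and the one that is given up? Where does the transition state lie on the stretch in which the bonds change? And how high is the climb?

Two conventions go on the corner of the board. For counting how much of a bond is there, by bond order is meant the Wiberg bond order in the IAO basis. For the energies, the level is B3LYP-D3(BJ)/def2-SVP in the gas phase and the energies are given in electronic energy, unless something else is named; a barrier is counted from the minimum at the reactant end of the path.

We set off from the reactant end and stop at a point on the way up, with our eyes on the distance between the two chain ends and on the link from the oxygen to the methylene carbon. In the calculation, 27% into the stretch of the path in which the bonds change, the electronic energy at B3LYP-D3(BJ)/def2-SVP in the gas phase stands at 24.8 kcal/mol above the minimum at the reactant end of the path; C5-C6 is 2.58 Å long (bond order 0.13), O8-C9 is 1.86 Å long (0.52).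

Where is the top from here? On this path, the transition state comes at 41% of the stretch of the path in which the bonds change. The height of that top is the next entry on the board, and the path's own level yields a barrier in electronic energy above the minimum at the reactant end of the path at B3LYP-D3(BJ)/def2-SVP in the gas phase that comes to 26.5 kcal/mol. A single-point energy on the same geometries gives, right beside it, a barrier in electronic energy above the minimum at the reactant end of the path at ωB97M-V/def2-TZVP//B3LYP-D3(BJ)/def2-SVP in the gas phase that comes to 33.0 kcal/mol.

We walk on over the top and stop once more on the product side. The same two contacts are the ones to look at again, the carbon-carbon one that closes the six-membered arrangement and the carbon-oxygen one that opens it. At this stop, 77% into the stretch of the path in which the bonds change, the electronic energy at B3LYP-D3(BJ)/def2-SVP in the gas phase stands at 17.2 kcal/mol above the minimum at the reactant end of the path; C5-C6 is 2.00 Å long (bond order 0.64), O8-C9 is 2.41 Å long (0.07).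

One question is still open on the board, the order in which these two bonds change. Followed over the whole stretch, along the path C5-C6 lags behind O8-C9.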